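`C[C:1]1=[CH:3][CH:5]=[CH:4]C1.C[CH:6]=[O:9]`

What does a chloro group in place of the methyl group on C1 do to the step in which a five-membered ring diene adds the aldehyde `C[CH:6]=[O:9]`?

Both reactions share the aldehyde, the ring skeleton and the list of bonds that change. The methyl member starts from `C[C:1]1=[CH:3][CH:5]=[CH:4]C1` and the chloro member from `Cl[C:1]1=[CH:3][CH:5]=[CH:4]C1`. In each, two bonds form, C4-C6 and C1-O9, and the reacting atoms make a ring of six atoms at an endo transition state. In the same step C5-C3 rises to a double bond, while C4-C5, C3-C1 and C6-O9 each drop to a single bond. The products are `C[C@H:6]1[O:9][C@@:1]2(C)[CH:3]=[CH:5][C@@H:4]1C2` and `C[C@@H:6]1[O:9][C@:1]2(Cl)[CH:3]=[CH:5][C@H:4]1C2`, and in both of them C1 carries O9 as well as the group.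

The one change sits directly on a reacting atom: C1, the atom that gains the new bond to O9, bears the methyl group in one member and the chloro group in the other. That leaves three questions. How high is the barrier in each member? Which of the two new bonds has come further at each transition state? What charge sits on C1?

Unless something else is named, an energy here is an electronic energy at ωB97M-V/def2-TZVP on geometries from B3LYP-D3(BJ)/def2-SVP in the gas phase, and a barrier is counted from the separated molecules. Across the pair, from the methyl member to the chloro member the barrier in electronic energy above the separated molecules at ωB97M-V/def2-TZVP//B3LYP-D3(BJ)/def2-SVP in the gas phase goes up by 2.7 kcal/mol, from 18.3 kcal/mol to 21.0 kcal/mol.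

Now each transition state, beginning at the changed atom. By bond order is meant the Wiberg bond order in the IAO basis, by charge the IAO charge, at B3LYP-D3(BJ)/def2-SVP. The bond that starts from C1 is C1-O9, and its partner is C4-C6. At the transition state of the methyl member, C1-O9 is less advanced than C4-C6, and C4-C6 is further along than C1-O9 at the transition state of the chloro member. Seen along the whole path, the transition state is central in both members.

The charge on C1 comes next, at the atom that bears the group. The calculation finds that the charge on C1 at the transition state of the methyl member, 0.17 e, is more positive than that at the transition state of the chloro member, 0.11 e. For the other reacting atoms and the two forming bonds as a pair, the two members are about the same in the mean share of their change in bond order that the two forming bonds have made, the charge on C4, the charge on C6, the charge on O9 and the synchronicity, all at the transition state.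

Where does the step end? As computed, the reaction energy in electronic energy between the separate, relaxed molecules of the two sides at ωB97M-V/def2-TZVP//B3LYP-D3(BJ)/def2-SVP in the gas phase for the methyl member, -13.0 kcal/mol, and that for the chloro member, -12.3 kcal/mol, are about the same.

Last comes a second computed pair of barriers: the barrier in electronic energy above the separated molecules at B3LYP-D3(BJ)/def2-SVP in the gas phase for the chloro member, 17.7 kcal/mol, is higher than that for the methyl member, 15.0 kcal/mol.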